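`CC(C)(C)[C:2]#[N+:4][N-:7][C:6](C)=[C:9](C)[CH3:8]`

A tert-butyl group sits on C2, a methyl group on C6, and two methyl groups on C9, C8 being the one that carries H8: `CC(C)(C)[C:2]#[N+:4][N-:7][C:6](C)=[C:9](C)[CH3:8]>>CC(C)(C)/[CH:2]=[N:4]/[N:7]=[C:6](/C)[C:9](C)=[CH2:8]`.

The step drawn here, read from left to right, is a [1,6] shift of hydrogen from a methyl group, cis to the dipole on the far carbon of the vinyl group, to the nitrile carbon of an N-vinyl nitrile imine, giving an azine.

This shift is one of two rival steps of this nitrile imine, and this calculation does not show it to beat the other, ring closure to a 4H-pyrazole.

What is the reactant at its centre? It is a chain of five heavy atoms, C2, N4, N7, C6 and C9, in which N4 bears a formal positive charge and its neighbour N7 a formal negative charge.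

Which bonds to hydrogen change? H8 leaves C8 and passes to C2: H8-C8 breaks and H8-C2 forms.

Which bonds of the chain change as drawn? N4-C2 is a triple bond in the reactant and a double bond in the product. C6-N7 rises to a double bond, C9-C6 drops to a single bond, and C8-C9 rises to a double bond.

What is the product? It is an azine with no formal charge on any atom. C2 carries the former H8 and the tert-butyl group, and C8 is a methylene end on C9.

Every barrier is taken from the reactant at its lowest located minimum; the barriers told here are electronic energies, all at B3LYP-D3(BJ)/def2-SVP; the geometries are those optimised in the gas phase, and a solvent model enters by single-point energies on them.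

For this step the calculation gives a barrier of 23.0 kcal/mol in the gas phase and of 22.7 kcal/mol in a conductor-like polarizable continuum model of toluene, a shift of -0.3 kcal/mol with the change of medium.

Across the 99 steps counted in this class, eight of ten shifts lie from -0.5 kcal/mol to -0.1 kcal/mol, around a median of -0.3 kcal/mol; this step belongs to those counted and lies within that span.

With a further step of the class in view, the barrier in the conductor-like model of toluene is estimated as the one in the gas phase less 0.3 kcal/mol; the margin that goes with the estimate is 0.2 kcal/mol, the farthest that the span runs from its median; no error of a continuum model is in that margin, only the spread of the shift; the margin of this class is larger than half of its median shift (0.2 kcal/mol against 0.3 kcal/mol): in eight of ten counted steps the barrier shifts the same way, by -0.5 kcal/mol at one end and -0.1 kcal/mol at the other, so the class gives the direction and not the size.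

For the step at hand, 23.0 kcal/mol less 0.3 kcal/mol gives 22.7 kcal/mol, the very value computed in the conductor-like model of toluene, to the tenth; the barrier in the gas phase, left as it is, lies 0.3 kcal/mol from the value computed in the conductor-like model of toluene.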